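`C1COC([Se:6]C2OCCO2)O1.C[C:1](=[O:3])[O:8][OH:7]`

Se6-O7 and H7-O3 have to form, and O7-H7 and O7-O8 have to break, in the step `C1COC([Se:6]C2OCCO2)O1.C[C:1](=[O:3])[O:8][OH:7]>>C1COC([Se:6](C2OCCO2)=[O:7])O1.C[C:1]([OH:3])=[O:8]`. As drawn, from left to right, this step is an oxidation of a selenide to the selenoxide by a peracid. The selenide `C1COC([Se:6]C2OCCO2)O1` has its selenium atom, Se6, bonded to two carbon atoms. Each of these carbons belongs to a five-membered dioxolane ring, stands between the two oxygen atoms of that ring and carries one hydrogen, and the two rings are alike as drawn. The peracid `C[C:1](=[O:3])[O:8][OH:7]` is peracetic acid: C1 bears a methyl group, a doubly bonded O3 and a singly bonded O8, and O8 is linked by a single bond to O7, which carries H7. The reacting atoms of this molecule make up the open chain O3, C1, O8, O7, H7. On the product side, `[O:7]=[Se:6](C1OCCO1)C1OCCO1` is the selenoxide, in which Se6 has three bonded neighbours: the two ring carbons and O7. O7 passes from O8 to Se6 and is drawn there as a doubly bonded oxygen with no hydrogen. H7 passes from O7 to O3. The second product, `C[C:1](=[O:8])[OH:3]`, is acetic acid, in which O3 and H7 make up the hydroxyl group on C1, and O8, once a peroxide oxygen, is the carbonyl oxygen. In the drawing, O8-C1 rises to a double bond and C1-O3 drops to a single bond. No atom on either side is drawn with a formal charge, and each side consists of two separate molecules. A reaction energy is the difference between the separate, relaxed molecules of the two sides; the energies are electronic, in the gas phase; both levels are run on one set of geometries, from B3LYP-D3(BJ)/def2-SVP. This step's reaction energy reads -22.7 kcal/mol at B3LYP/def2-SVP and -24.5 kcal/mol at B3LYP-D3(BJ)/def2-SVP, a shift of -1.8 kcal/mol. Over 47 counted steps of this class, the same change of level shifts the reaction energy by -1.1 kcal/mol in the median, by -1.8 kcal/mol to -0.9 kcal/mol in eight of ten; this step is among those counted and lies at the lower end of that span. For a further step in this class, its reaction energy at B3LYP/def2-SVP less 1.1 kcal/mol stands for the one at B3LYP-D3(BJ)/def2-SVP; 0.7 kcal/mol is the margin (how far that span reaches from its median); the margin is on the shift between the two levels alone, not on how accurate either level is; a margin of more than half the median (0.7 kcal/mol on 1.1 kcal/mol) leaves the sign of the shift settled in eight cases of ten and its size open between -1.8 kcal/mol and -0.9 kcal/mol: what carries over is which way, not how far. This step by the rule: -22.7 kcal/mol less 1.1 kcal/mol comes to -23.8 kcal/mol; the calculation at B3LYP-D3(BJ)/def2-SVP has -24.5 kcal/mol, 0.7 kcal/mol away, inside the margin; if the 1.1 kcal/mol is left out, the gap comes to 1.8 kcal/mol.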